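Look at the board and begin with what sits where. Here is the reaction as drawn: `Br[C@H:6]1[CH:8]=[CH:3][O:5]1>>Br/[CH:6]=[CH:8]/[CH:3]=[O:5]`. On the left you have a ring of four atoms: C6, C8, C3 and O5. What does C6 carry? One bromine and one hydrogen, and it is bonded to the ring oxygen O5 and to C8. It is the one saturated carbon of the ring, and the drawing marks it as a stereocentre. Next to it stands C8, joined by a double bond to C3, and each of these two carbons bears one hydrogen. C3 closes the loop through O5. The oxygen therefore stands between C3 and C6 and bears no group of its own.

Now turn to the right-hand side. What has become of the ring? It is gone, and you have an open chain with the bromine on C6 at one end and the oxygen on C3 at the other. That end is now an aldehyde group. The bromine has stayed on its carbon, and it stands trans to C3 across the double bond between C6 and C8. The stereocentre has disappeared with the ring.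

You can work out the changes with no computer at hand. Which bond has to go? O5-C6 breaks, and this one cut opens the ring. What becomes of the two atoms it leaves? C6 has lost a neighbour, and C8-C6 rises to a double bond. O5 has lost a neighbour too, and O5-C3 rises to a double bond. C3-C8 drops to a single bond. No bond forms between new partners: the four atoms stay linked as a chain. How high is the barrier to this opening?

Energies are electronic, at B3LYP-D3(BJ)/def2-SVP; the barrier is counted from the minimum at the reactant end of the path; each number in a solvent rests on single points at the gas-phase geometries and is set against the gas phase; 0.5 kcal/mol or less counts as about the same. The calculation gives the ring opening a barrier of 19.3 kcal/mol in the gas phase. In acetonitrile the conductor-like model leaves the barrier unchanged to the tenth of a kcal/mol and SMD raises it by 0.5 kcal/mol: both count as about the same as in the gas phase. In toluene the conductor-like model leaves the barrier unchanged to the tenth of a kcal/mol and SMD raises it by 0.3 kcal/mol: both count as about the same as in the gas phase. Between the two solvents in the conductor-like model the barrier differs by 0.0 kcal/mol, which counts as about the same. Charges are IAO charges. The labelled atoms are the ring oxygen O5 and the ring carbons C3, C8 and C6 as drawn, and at them O5-C6 breaks, O5-C3 rises to a double bond, C8-C6 rises to a double bond and C3-C8 drops to a single bond. Signs aside, the labelled atoms bear about as much charge at the transition state as at the reactant end of the path. In every 100 steps computed alike whose labelled atoms bear about as much charge, signs aside, at the transition state, acetonitrile in the conductor-like model lowers the barrier in 51, raises it in 16 and leaves it about the same in 33: this step belongs to the 33 with about the same barrier; in SMD acetonitrile leaves this step's barrier about the same.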